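`COC(=O)C[C:2]#[C:3][CH2:5][O:1][C:8](C)=[CH2:7]`

Six atoms make up the ring in which the bonds change: C7, C8, O1, C5, C3 and C2, in that order around it. The step as drawn is `COC(=O)C[C:2]#[C:3][CH2:5][O:1][C:8](C)=[CH2:7]>>COC(=O)C[C:2]([CH2:7][C:8](C)=[O:1])=[C:3]=[CH2:5]`. As drawn, from left to right, this step is a propargyl Claisen-type [3,3]-sigmatropic rearrangement to an allene.

Read the left side atom by atom. O1 is an ether oxygen between two carbons: C5, a methylene group, and C8, which carries a methyl group and a double bond to the methylene end C7. C5 stands on the triple bond C3-C2, and C2 carries a second methylene group that leads to the methyl ester. That ester chain stays outside the ring and keeps all its bonds as drawn.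

Now the right side. C7-C2 forms, a new carbon-carbon bond that ties C7 to the carbon holding the ester chain. O1-C5 breaks. C8-O1 rises to a double bond, which gives a ketone with its methyl group on C8. C7-C8 drops to a single bond. C5-C3 rises to a double bond and C3-C2 goes from triple to double, so that C2, C3 and C5 form the allene unit of the product, with C3 at its centre.

The drawing leaves open how the changes at C7-C2 and O1-C5 are timed, and where on the path the transition state stands. For the path, energies are given in electronic energy at B3LYP-D3(BJ)/def2-SVP in the gas phase and a barrier is counted from the minimum at the reactant end of the path, unless something else is named. Further, charges are IAO charges and bond orders are Wiberg bond orders in the IAO basis.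

Where does the transition state lie? The transition state comes at 41% of the stretch of the path in which the bonds change. The atoms to look at there are C7 and C2 on the forming side, O1 and C5 on the breaking side: 41% of the way along the stretch of the path in which the bonds change, the electronic energy at B3LYP-D3(BJ)/def2-SVP in the gas phase lies 23.3 kcal/mol above the minimum at the reactant end of the path; C7-C2 measures 2.10 Å (bond order 0.39), O1-C5 measures 1.72 Å (0.58).

How high is the top of the path? The climb comes out as a 23.3 kcal/mol barrier at B3LYP-D3(BJ)/def2-SVP in the gas phase, in electronic energy, above the minimum at the reactant end of the path. Beside it stands a 27.2 kcal/mol barrier at ωB97M-V/def2-TZVP//B3LYP-D3(BJ)/def2-SVP in the gas phase, in electronic energy, above the minimum at the reactant end of the path.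

How far have the two bonds changed at that point? The two forming and breaking bonds have made 39% of their change in bond order at the transition state, on average: by that measure (under 40% early, over 60% late) it is early; where it lies on the way, in per cent of the stretch, is another measure.

Which of C7-C2 and O1-C5 has come further there? At the transition state, C7-C2 and O1-C5 are about equally far along.

And along the path, do C7-C2 and O1-C5 change together, or one after the other? Along the path C7-C2 and O1-C5 change together. C7-C2 reaches half of its change at 47% of the stretch of the path in which the bonds change, and O1-C5 reaches half of its change at 48% of that stretch. The path runs in one stage.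

What is left of the stretch lies beyond the top. The atoms to watch are again C7 and C2, with O1 and C5 beside them: 99% of the way along the stretch of the path in which the bonds change, the electronic energy at B3LYP-D3(BJ)/def2-SVP in the gas phase lies 9.8 kcal/mol below the minimum at the reactant end of the path; C7-C2 measures 1.56 Å (bond order 0.93), O1-C5 measures 2.36 Å (0.05). The path goes on beyond the point at 99% of that stretch: the energy there is still 17.9 kcal/mol above the minimum at the product end of the path. The whole step has a reaction energy of -27.7 kcal/mol at B3LYP-D3(BJ)/def2-SVP in the gas phase, in electronic energy, between the minima at the two ends of the path.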